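Start from the drawings. In `C/[N:7]=[CH:9]/[CH:6]=[CH:5]\[O:1][C:4](=O)C[Si](C)(C)C` and in `C/[N:7]=[CH:9]/[CH:6]=[CH:5]\[O:1][C:4](=O)c1cccc(OC)c1` the carbonyl carbon C4 sits on O1, and O1 sits on C5 of a chain running C5, C6, C9 and ending at the imine nitrogen N7, which carries a methyl group. The step carries C4 over from O1 to N7: `C[Si](C)(C)C[C:4](=O)[O:1]/[CH:5]=[CH:6]\[CH:9]=[N:7]\C>>C[Si](C)(C)C[C:4](=O)[N:7](C)/[CH:9]=[CH:6]\[CH:5]=[O:1]`. N7-C4 forms and O1-C4 breaks. Along the chain, C5-O1 and C9-C6 each rise to a double bond, while N7-C9 and C6-C5 each drop to a single bond.

The one change is the group on C4: (trimethylsilyl)methyl in one member, 3-methoxyphenyl in the other. It stands directly on the atom that gains one bond and loses another. In the (trimethylsilyl)methyl member a methylene carbon separates silicon from C4; in the 3-methoxyphenyl member a ring carbon is bound to C4, and the methoxy group sits further off on that ring. The chain and N7 are drawn identically in both.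

Open questions for myself. How high is the barrier in each member? What happens at the transition state to the new bond on C4, and to the old one? What charge do the reacting atoms carry there? Where does the step end?

Energies need a convention, noted once: barriers are counted from the reactant at its lowest located minimum; unless something else is named they are given in electronic energy, in the gas phase, at ωB97M-V/def2-TZVP//B3LYP-D3(BJ)/def2-SVP. In the calculation, from the (trimethylsilyl)methyl member to the 3-methoxyphenyl member the barrier in electronic energy above the reactant at its lowest located minimum at ωB97M-V/def2-TZVP//B3LYP-D3(BJ)/def2-SVP in the gas phase goes down by 3.3 kcal/mol, from 16.7 kcal/mol to 13.4 kcal/mol.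

Now each member's transition state. For the vocabulary, by bond order is meant the Wiberg bond order in the IAO basis, by charge the IAO charge, at B3LYP-D3(BJ)/def2-SVP. The group stands on C4. The bond to ask about next is N7-C4, then O1-C4, then the charges on N7, O1 and C4. Setting the two saddle points side by side, the two members are about the same in the share of its change in bond order that N7-C4 has made, the share of its change in bond order that O1-C4 has made, the charge on N7, the charge on O1 and the charge on C4, all at the transition state. As for the place on the path, the transition state is early in both members.

Then the end of the step, with both products relaxed: the reaction energy in electronic energy between the separate, relaxed molecules of the two sides at ωB97M-V/def2-TZVP//B3LYP-D3(BJ)/def2-SVP in the gas phase for the (trimethylsilyl)methyl member, -3.3 kcal/mol, and that for the 3-methoxyphenyl member, -4.0 kcal/mol, are about the same.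

Back to the barrier once more: the barrier in electronic energy above the reactant at its lowest located minimum at B3LYP-D3(BJ)/def2-SVP in the gas phase for the (trimethylsilyl)methyl member, 13.7 kcal/mol, and that for the 3-methoxyphenyl member, 12.9 kcal/mol, are about the same.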